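What changes between the two sides of this step, bond by bond?

Start with the groups on the reacting atoms, in the step as drawn, where the labels pick those atoms out: `C/[C:6](=[N:7]\c1ccccc1Cl)[O:8][c:9]1ccccc1>>C[C:6]([N:7](c1ccccc1Cl)[c:9]1ccccc1)=[O:8]`. As drawn, from left to right, this step is a Chapman rearrangement.

The molecule on the left is an imidate. Its carbon C6 carries a methyl group. Its nitrogen N7 carries a phenyl ring with a chlorine atom at the ortho position, on the ring carbon next to the one bonded to N7. Its oxygen O8 carries an unsubstituted phenyl ring, attached through the ring carbon C9.

The molecule on the right is a tertiary amide: N7 bears the chlorinated ring and the unsubstituted phenyl ring, and C6 is the carbonyl carbon. Each side is one molecule, and both hold the same atoms in the same number.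

C9-N7 is the new bond on the product side, and C9-O8 is gone from that side. O8 and N7 are both bonded to C6, so the two ends of this exchange lie one carbon apart, and C9 is the atom common to both bonds. Between those atoms the drawing also changes a second pair of bonds: C6-N7, double on the left, drops to a single bond, and O8-C6, single on the left, rises to a double bond.

In this class one molecule becomes another; a single level serves throughout, B3LYP-D3(BJ)/def2-SVP in the gas phase, for geometries and harmonic frequencies too; both reaction energies are taken between the reactant and the product, each at its lowest located minimum, the reactant side's energy being taken off the product side's. A correction of +0.4 kcal/mol leads from this step's reaction energy of -14.6 kcal/mol in electronic energy to -14.2 kcal/mol with zero-point energy. Zero-point energy is what vibrations hold even at absolute zero; as many molecules leave as entered, and what changes is how stiff the vibrations are. For the 14,077 computed steps of whatever class in which one molecule becomes another, the largest with 26 non-hydrogen atoms, around a median of 0.0 kcal/mol, four in five of the corrections lie from -0.9 kcal/mol to +1.8 kcal/mol; for any such step of a class not counted here the electronic reaction energy stands as the estimate; margin 1.8 kcal/mol. For the 151 steps counted in this class alone the correction has a median of +0.6 kcal/mol and spans +0.3 kcal/mol to +0.8 kcal/mol in four cases of five; this step's own correction lies inside that range. Knowing the class sharpens the estimate: add 0.6 kcal/mol to the electronic reaction energy of a further step to reach the one with zero-point energy, margin 0.3 kcal/mol (how far that range reaches from its median); it is the correction's spread that the margin measures: how accurate the reaction energy is at this level is another matter. On this step the coarser rule adds nothing: -14.6 kcal/mol against -14.2 kcal/mol computed, 0.4 kcal/mol apart, inside the coarser rule's margin of 1.8 kcal/mol. With the class known, -14.6 kcal/mol plus 0.6 kcal/mol comes to -14.0 kcal/mol, which leaves 0.2 kcal/mol to the computed -14.2 kcal/mol, inside the class's margin of 0.3 kcal/mol; the nearer estimate is the class's.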